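Student: How high is the barrier for turning `[H]/N=C(/C=O)NC(C)=O` into `[H]/N=C1\N[C@]1(C)OC=O`, and what does the transition state look like?

Tutor: Let us begin with somebody who had only the two drawings, as you do now. The forecaster thought at once of a formyl group being handed from a carbon atom to an oxygen atom while a small ring closes beside it. The forecaster reasoned that cutting a carbon-carbon bond to a formyl group should be costly. It reasoned that the gas phase would offer no charge separation to ease that cut. The forecaster judged that the amide oxygen would attack a neutral formyl carbon only reluctantly, and it thought that the amide carbon would not readily capture its new neighbour. From these points the forecaster concluded that the barrier should be that of a demanding skeletal rearrangement. The forecaster also assumed that the product would lie above the reactant in energy. It inferred that the transition state should therefore be late. The forecaster pictured the departing formyl carbon as already pulled away from its old partner, and it expected the new ring bond to be approaching its final length.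

Now read the labelled drawing yourself: `[H]/N=[C:6](\N[C:9](C)=[O:8])[CH:2]=O>>[H]/N=[C:6]1\N[C@:9]1(C)[O:8][CH:2]=O`. The formyl carbon is C2, and in the reactant it sits on the amidine carbon C6. The nitrogen atom next to C6 carries the acetyl group, whose carbonyl carbon is C9 and whose oxygen is O8. In the product C6, that nitrogen and C9 make up a ring of three atoms, and C2 hangs on O8 as a formate ester. Three things must happen in this step. C6-C2 breaks. C2-O8 forms. C9-C6 forms. The four reacting atoms C6, C2, O8 and C9 make a ring of four atoms at the transition state.

Start with the geometry, and with the ring bond. The optimised saddle point has a C9-C6 distance of 1.78 Å at the transition state, and the same contact ends as a C9-C6 distance of 1.46 Å at the product end of the path. On this contact, the blind forecast of 1.90 Å for C9-C6 at the transition state is 0.12 Å longer than the calculated value and counts as a hit.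

Then take the bond to the formyl carbon. It starts as a C6-C2 distance of 1.52 Å at the reactant end of the path, and at the top of the path the calculation finds a C6-C2 distance of 2.04 Å at the transition state. The forecast of 2.05 Å for C6-C2 is 0.01 Å longer than the calculated value and counts as a hit.

The third contact joins the formyl carbon to its new oxygen. Here the structure shows a C2-O8 distance of 1.74 Å, against a C2-O8 distance of 1.35 Å at the product end of the path.

Lengths alone do not tell you how far each bond has come, so we turn to bond orders. A word on definitions: the charges are IAO charges and the bond orders are of Wiberg's kind, in the IAO basis, at B3LYP-D3(BJ)/def2-SVP. For the ring bond, C9-C6 stands at 45% of its change in bond order at the transition state. For the ester bond, C2-O8 stands at 42% of its change in bond order. For the bond that is given up, C6-C2 stands at 64% of its change in bond order. Over the set, the three forming and breaking bonds have made 50% of their change in bond order on average. The carbonyl bond of the acetyl group appears as C9-O8 with a bond order of 1.22. As for where the saddle point sits along the path, the blind forecast that the transition state would be late does not hold: the transition state is central.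

You also asked whether these events fall apart into separate phases. In the computed path, along the path the bonds change in one stage, and the analysis assigns a synchronicity of 0.86 at the transition state.

That leaves the energies, and they need a convention: energies are given in electronic energy at ωB97M-V/def2-TZVP//B3LYP-D3(BJ)/def2-SVP in the gas phase, unless something else is named, and a barrier is counted from the minimum at the reactant end of the path. Between the two ends the calculation gives a reaction energy in electronic energy between the minima at the two ends of the path at ωB97M-V/def2-TZVP//B3LYP-D3(BJ)/def2-SVP in the gas phase that comes to 31.9 kcal/mol. The climb to the saddle point comes out as a barrier of 90.4 kcal/mol in electronic energy above the minimum at the reactant end of the path at ωB97M-V/def2-TZVP//B3LYP-D3(BJ)/def2-SVP in the gas phase. Regarding that height, the blind forecast of 55.0 kcal/mol for the barrier in electronic energy above the minimum at the reactant end of the path at ωB97M-V/def2-TZVP//B3LYP-D3(BJ)/def2-SVP in the gas phase lies 35.4 kcal/mol under the calculated value.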